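Look at the bonds in `FC(F)(F)c1ccc([C:6]#[N+:9][CH2-:7])cc1.[CH2:4]=[O:5]>>FC(F)(F)c1ccc([C:6]2=[N:9][CH2:7][O:5][CH2:4]2)cc1` and tell me what has to be made. Two bonds form: C6-C4 and C7-O5. Which bond breaks outright? None, as drawn. C4-O5 drops to a single bond, and C6-N9 drops from a triple to a double bond. C6 carries the aryl ring with the trifluoromethyl group, C7 is the methylene end with the formal negative charge, N9 holds the formal positive charge, and C4 and O5 are the carbon and the oxygen of the carbonyl partner. The new bonds tie the two ends of the chain C6, N9, C7 to those two atoms, so a ring of five atoms closes.

The step drawn here, read from left to right, is a 1,3-dipolar cycloaddition of a nitrile ylide to a carbonyl group.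

Where do the structures come from? The saddle point and the minima on both sides were optimised at B3LYP-D3(BJ)/def2-SVP. Every other level you meet here is a single point on those structures. That leaves you two open questions. How high is this one saddle point at each level? And how large is the shift from the geometry's own level to each of the others?

Now you need energies. What follows is electronic energy at B3LYP-D3(BJ)/def2-SVP in the gas phase, with each barrier counted from the complex of the two partners, wherever nothing else is named. Your starting value for this saddle point is a barrier of 2.0 kcal/mol in electronic energy above the complex of the two partners at B3LYP-D3(BJ)/def2-SVP in the gas phase.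

Take the basis sets next: two single points differ from the geometry's own level in the basis set alone. One of them yields a barrier of 1.1 kcal/mol in electronic energy above the complex of the two partners at B3LYP-D3(BJ)/6-31G(d)//B3LYP-D3(BJ)/def2-SVP in the gas phase. The other yields a barrier of 2.0 kcal/mol in electronic energy above the complex of the two partners at B3LYP-D3(BJ)/def2-TZVP//B3LYP-D3(BJ)/def2-SVP in the gas phase.

Three levels with other names remain. On the same structures you find a barrier of 0.7 kcal/mol in electronic energy above the complex of the two partners at PBE0-D3(BJ)/def2-SVP//B3LYP-D3(BJ)/def2-SVP in the gas phase. Next comes a barrier of 2.2 kcal/mol in electronic energy above the complex of the two partners at M06-2X/6-31G(d)//B3LYP-D3(BJ)/def2-SVP in the gas phase. The list closes with a barrier of 2.9 kcal/mol in electronic energy above the complex of the two partners at ωB97X-D/def2-TZVP//B3LYP-D3(BJ)/def2-SVP in the gas phase.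

What about the step as a whole? Keep the same order of levels. You begin with a reaction energy of -55.1 kcal/mol in electronic energy between the minima at the two ends of the path at B3LYP-D3(BJ)/def2-SVP in the gas phase. The two basis-set single points give a reaction energy of -57.6 kcal/mol in electronic energy between the minima at the two ends of the path at B3LYP-D3(BJ)/6-31G(d)//B3LYP-D3(BJ)/def2-SVP in the gas phase and a reaction energy of -52.2 kcal/mol in electronic energy between the minima at the two ends of the path at B3LYP-D3(BJ)/def2-TZVP//B3LYP-D3(BJ)/def2-SVP in the gas phase. The remaining three give a reaction energy of -64.6 kcal/mol in electronic energy between the minima at the two ends of the path at PBE0-D3(BJ)/def2-SVP//B3LYP-D3(BJ)/def2-SVP in the gas phase, a reaction energy of -65.7 kcal/mol in electronic energy between the minima at the two ends of the path at M06-2X/6-31G(d)//B3LYP-D3(BJ)/def2-SVP in the gas phase and a reaction energy of -60.9 kcal/mol in electronic energy between the minima at the two ends of the path at ωB97X-D/def2-TZVP//B3LYP-D3(BJ)/def2-SVP in the gas phase.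

Back to the saddle point, and to your second question. How large is each shift? Go through the levels once more, basis sets to begin with. From B3LYP-D3(BJ)/def2-SVP to B3LYP-D3(BJ)/6-31G(d)//B3LYP-D3(BJ)/def2-SVP the barrier, counted from the complex of the two partners, moves by 0.9 kcal/mol: the two values count as about the same; both barriers are in electronic energy in the gas phase. From B3LYP-D3(BJ)/def2-SVP to B3LYP-D3(BJ)/def2-TZVP//B3LYP-D3(BJ)/def2-SVP the barrier, counted from the complex of the two partners, moves by 0.0 kcal/mol: the two values count as about the same; both barriers are in electronic energy in the gas phase.

And the three levels with other names? Take them in the order you used for the barriers. From B3LYP-D3(BJ)/def2-SVP to PBE0-D3(BJ)/def2-SVP//B3LYP-D3(BJ)/def2-SVP the barrier, counted from the complex of the two partners, falls by 1.3 kcal/mol; both barriers are in electronic energy in the gas phase. From B3LYP-D3(BJ)/def2-SVP to M06-2X/6-31G(d)//B3LYP-D3(BJ)/def2-SVP the barrier, counted from the complex of the two partners, moves by 0.2 kcal/mol: the two values count as about the same; both barriers are in electronic energy in the gas phase. From B3LYP-D3(BJ)/def2-SVP to ωB97X-D/def2-TZVP//B3LYP-D3(BJ)/def2-SVP the barrier, counted from the complex of the two partners, moves by 0.9 kcal/mol: the two values count as about the same; both barriers are in electronic energy in the gas phase.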